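Study note, reading `COC[C@H:2]1[CH:3]=[CH:5][CH2:4][S@@:6](=O)[O:9]1>>COC/[CH:2]=[CH:3]/[CH:5]=[CH2:4].O=[S:6]=[O:9]` as drawn: C2 carries a methoxymethyl group and one hydrogen, is bonded to the ring oxygen O9, and has the alkene carbon C3 as its neighbour, while C4 is a methylene carbon between C5 and S6. As drawn, from left to right, this step is a retro-hetero-Diels-Alder loss of sulfur dioxide from a sultine to a diene. Left side, one molecule: the sultine, a ring of six atoms running C2, C3, C5, C4, S6, O9. C3 and C5 share the ring's double bond. S6 is bonded to O9 in the ring and also carries a doubly bonded oxygen outside it. C2 and S6 are both drawn as stereocentres. Right side, two molecules: the open-chain diene and sulfur dioxide, and neither has a stereocentre. No atom pair is newly joined on the product side. Two bonds are gone: C4-S6 breaks and C2-O9 breaks. C3-C2 rises to a double bond, drawn trans, with the methoxymethyl group on C2 and C5 on C3 across it. C4-C5 rises to a double bond too, which makes C4 a methylene end. C5-C3 drops to a single bond. O9-S6 rises to a double bond, giving sulfur its two doubly bonded oxygens. The geometries come from B3LYP-D3(BJ)/def2-SVP and stay the same at both levels; reaction energies are differences between the separate, relaxed molecules of the two sides; electronic energies in the gas phase are used throughout. The reaction energy of this step is 16.2 kcal/mol at B3LYP-D3(BJ)/def2-SVP, 5.0 kcal/mol at B3LYP-D3(BJ)/def2-TZVP: a shift of -11.2 kcal/mol. Among the 326 steps counted for this class, shifts run from -11.6 kcal/mol to -10.1 kcal/mol in eight cases of ten, with a median of -10.8 kcal/mol; this step, one of those counted, lies inside that span. For a further step of this class, the reaction energy at B3LYP-D3(BJ)/def2-TZVP is estimated as the one at B3LYP-D3(BJ)/def2-SVP less 10.8 kcal/mol, allowing 0.8 kcal/mol, as far as that span reaches from the median; the margin is on the shift between the two levels alone, not on how accurate either level is. For this step the rule yields 16.2 kcal/mol less 10.8 kcal/mol, that is 5.4 kcal/mol; the calculation at B3LYP-D3(BJ)/def2-TZVP has 5.0 kcal/mol; the difference, 0.4 kcal/mol, is inside the margin.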